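I start with what is drawn. The reactant is `C=NC(=C)NN`, with labels `C=C([N:8]=[CH2:9])[NH:4]N`. One carbon sits in the middle. It carries a terminal methylene group through a double bond. It also carries two nitrogens, N4 and N8. N4 holds the hydrogen H4 and an amino group. N8 is doubly bonded to the methylene carbon C9. The product is `C=C([NH:8][CH2-:9])[N:4]=[NH2+]`. There the former H4 sits on N8. N4 is drawn doubly bonded to its neighbouring nitrogen, which bears a formal positive charge. C9 bears a formal negative charge.

I list the changes. N8-H4 forms. N4-H4 breaks. C9-N8 drops to a single bond. The bond from N4 to its neighbouring nitrogen rises to a double bond. That is the whole step: one hydrogen moves from one nitrogen to the other, across the carbon that joins them.

Now the expectations, all taken from a forecaster who saw only the structures. The forecaster reasoned that a hydrogen passing between two nitrogens on the same carbon would overlap poorly with either of them. It reasoned that a charge-separated product without any surroundings to support the charges should cost a great deal of energy. The forecaster concluded that the barrier would be set by these two costs together. The forecaster inferred that the transition state would be late, since the product should lie high above the reactant. It thought that the stretching of N4-H4 would come before N8-H4 became a true bond. The forecaster pictured no secondary rearrangement and expected the path to run in one stage.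

Now I walk the path. I fix my conventions: the level is B3LYP-D3(BJ)/def2-SVP in the gas phase and the energies are given in electronic energy, unless something else is named; a barrier is counted from the minimum at the reactant end of the path. One more: by bond order is meant the Wiberg bond order in the IAO basis, by charge the IAO charge.

I look at where H4 stands between its two nitrogens on the way up. 25% into the stretch of the path in which the bonds change, the electronic energy at B3LYP-D3(BJ)/def2-SVP in the gas phase stands at 26.0 kcal/mol above the minimum at the reactant end of the path; N8-H4 is 1.59 Å long (bond order 0.14), N4-H4 is 1.10 Å long (0.73).

Next I ask where the top is. In the calculation, the transition state lies at 59% of the stretch of the path in which the bonds change. What do the two bonds to H4 look like there? The computed bond orders say that at the transition state, N4-H4 and N8-H4 are about equally far along. On the position of the saddle point, the blind forecast that the transition state would be late holds: judged by how far the bond changes have come, the transition state is late.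

Then the midpoints of the two changes. N4-H4 is half changed at 51% of the stretch of the path in which the bonds change. N8-H4 is half changed at 53% of that stretch. The sequence: the blind forecast that N4-H4 would change before N8-H4 along the path stays open: the calculation does not settle it.

I move on to the product side and look at H4 again. 93% into the stretch of the path in which the bonds change, the electronic energy at B3LYP-D3(BJ)/def2-SVP in the gas phase stands at 36.8 kcal/mol above the minimum at the reactant end of the path; N8-H4 is 1.04 Å long (bond order 0.78), N4-H4 is 1.81 Å long (0.08).

How is the path built as a whole? The blind forecast that the path would run in one stage holds: the path has a single stage.

Last, the height. The path's own top corresponds to a barrier in electronic energy above the minimum at the reactant end of the path at B3LYP-D3(BJ)/def2-SVP in the gas phase that comes to 44.8 kcal/mol. A single-point energy on the same geometries yields a barrier in electronic energy above the minimum at the reactant end of the path at ωB97M-V/def2-TZVP//B3LYP-D3(BJ)/def2-SVP in the gas phase that comes to 51.2 kcal/mol. As for that height, the blind forecast of 46.0 kcal/mol for the barrier in electronic energy above the minimum at the reactant end of the path at B3LYP-D3(BJ)/def2-SVP in the gas phase was 1.2 kcal/mol too high, which counts as a hit.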